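The forecaster thought at once of a sigmatropic shift of an allyl vinyl ether on seeing `C/[CH:7]=[CH:1]/[CH2:2][O:8]/[CH:5]=[CH:9]\c1cccnc1` and `C[C@@H:7]([CH:1]=[CH2:2])[C@H:9](c1cccnc1)[CH:5]=[O:8]`. The drawn structures carry the bookkeeping. Six atoms, C7, C1, C2, O8, C5 and C9, lie in an unbroken chain in the reactant. C9-C7 forms, and O8-C2 breaks. C5-O8 rises to a double bond and becomes the aldehyde group of the product. C2-C1 rises to a double bond and becomes the terminal vinyl group. C9-C5 drops to a single bond, and C1-C7 drops to a single bond. C7 bears a methyl group and C9 bears the pyridyl ring.

The forecaster reasoned that all these changes would happen in one cyclic passage through a chair. The forecaster argued that the pyridyl ring is conjugated with the vinyl ether double bond and could stabilise radical or cationic character developing at C9. The barrier should then lie somewhat below that of the unsubstituted parent case, and the methyl group on C7 was expected to help a little further. The forecaster pictured cleavage of the carbon-oxygen bond running ahead of carbon-carbon bond formation. A conjugating aryl group at the terminus that becomes bonded was expected to lengthen the forming bond and to push the breaking bond further along. On the position of the saddle point along the path, the forecaster guessed central.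

In the optimised saddle point the reacting atoms form a ring of six atoms in a chair, with a single imaginary frequency of 326i cm-1. Within that ring the calculation finds C9-C7 measuring 2.51 Å at the transition state, against C9-C7 measuring 1.57 Å at the product end of the path. The blind forecast of 2.25 Å for C9-C7 at the transition state was 0.26 Å too short. The ether bond starts with O8-C2 measuring 1.43 Å at the reactant end of the path, and the saddle point has O8-C2 measuring 2.07 Å at the transition state. For this second distance, the forecast of 1.95 Å for O8-C2 was 0.12 Å too short, which counts as a hit.

How much bonding do these distances carry? Here the charges are IAO charges and the bond orders are of Wiberg's kind, in the IAO basis, at B3LYP-D3(BJ)/def2-SVP. The two bonds across the ring show a C9-C7 bond order of 0.24 at the transition state and an O8-C2 bond order of 0.32. The four bonds of the two three-atom fragments have a C5-O8 bond order of 1.46, a C2-C1 bond order of 1.46 and a C9-C5 bond order of 1.42, joined by a C1-C7 bond order of 1.48. Expressed as progress, C9-C7 has made 25% of its change in bond order, whereas O8-C2 has made 65% of its change in bond order. In the computed path along the path the bonds change in one stage, and along the path C9-C7 lags behind O8-C2. The imaginary mode is shared out between the same two bonds: O8-C2 makes up 62% of the stretching of the two forming and breaking bonds in the imaginary mode. Oxygen is found as O8 with a charge of -0.33 e at the reactant end of the path and as O8 with a charge of -0.44 e at the transition state. For the pair of bonds as a whole, the two forming and breaking bonds have made 45% of their change in bond order on average. As to where the saddle point lies, the blind forecast that the transition state would be central holds: this is a central transition state.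

The energies remain. Throughout, energies are given in electronic energy at ωB97M-V/def2-TZVP//B3LYP-D3(BJ)/def2-SVP in the gas phase, unless something else is named, and a barrier is counted from the reactant at its lowest located minimum. The rearrangement has a reaction energy in electronic energy between the separate, relaxed molecules of the two sides at ωB97M-V/def2-TZVP//B3LYP-D3(BJ)/def2-SVP in the gas phase that comes to -13.1 kcal/mol. With the geometry's own functional the climb comes out as a barrier of 23.6 kcal/mol in electronic energy above the reactant at its lowest located minimum at B3LYP-D3(BJ)/def2-SVP in the gas phase. A continuum was tried at that stage: going from the gas phase to the SMD (solvation model based on density) continuum model of acetonitrile at B3LYP-D3(BJ)/def2-SVP, in electronic energy, moves the barrier, counted from the reactant at its lowest located minimum, by 0.1 kcal/mol, which counts as about the same. A different functional in a small basis gives a barrier of 30.9 kcal/mol in electronic energy above the reactant at its lowest located minimum at M06-2X/6-31G(d)//B3LYP-D3(BJ)/def2-SVP in the gas phase. The reference calculation yields a barrier of 30.1 kcal/mol in electronic energy above the reactant at its lowest located minimum at ωB97M-V/def2-TZVP//B3LYP-D3(BJ)/def2-SVP in the gas phase. The blind forecast of 28.0 kcal/mol for the barrier in electronic energy above the reactant at its lowest located minimum at ωB97M-V/def2-TZVP//B3LYP-D3(BJ)/def2-SVP in the gas phase was 2.1 kcal/mol too low.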